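Take this step, `C[C:4]#[N+:1][N-:7][C:10](c1ccco1)=[C:9](C)[CH3:3]>>C/[CH:4]=[N:1]/[N:7]=[C:10](/c1ccco1)[C:9](C)=[CH2:3]`, and name the bonds that have to change: H3-C4 forms and H3-C3 breaks. Where does H3 start? On C3, one of the two methyl carbons on C9. Where does it end up? On C4, at the other end of the chain. Follow that chain from C4 and you pass N1, which carries the formal plus charge, then N7, which carries the formal minus charge, then C10, which holds the furan ring and a double bond to C9. Now look at the right-hand side. Both formal charges are gone. C3-C9 rises to a double bond, C10-N7 rises to a double bond, and C9-C10 drops to a single bond. N1-C4, drawn triple on the left, is drawn double on the right.

The step drawn here, read from left to right, is a [1,6] shift of hydrogen from a methyl group, cis to the dipole on the far carbon of the vinyl group, to the nitrile carbon of an N-vinyl nitrile imine, giving an azine. This shift is one of two rival steps of this nitrile imine, and this calculation does not show it to beat the other, ring closure to a 4H-pyrazole.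

You now have two minima and a saddle point between them, and three questions to ask. What number do you quote as the barrier? Does that number change when you change the method or surround the molecule with a solvent? And where does the path end?

Here the level is ωB97M-V/def2-TZVP//B3LYP-D3(BJ)/def2-SVP in the gas phase, energies are told in electronic energy and a barrier is measured from the reactant at its lowest located minimum, save where something else is named. How high is the saddle point, then? The calculation gives a 23.2 kcal/mol barrier at ωB97M-V/def2-TZVP//B3LYP-D3(BJ)/def2-SVP in the gas phase, in electronic energy, above the reactant at its lowest located minimum.

Now keep the geometries fixed and change only the method behind the energy. What do you get? On the geometries optimised at B3LYP-D3(BJ)/def2-SVP, the saddle point's and those of the minima on both sides, the barrier in electronic energy above the reactant at its lowest located minimum in the gas phase comes to 20.8 kcal/mol at B3LYP-D3(BJ)/def2-SVP, 22.1 kcal/mol at ωB97X-D/6-311+G(d,p), 22.0 kcal/mol at ωB97X-D/def2-SVP and 23.2 kcal/mol at ωB97M-V/def2-TZVP.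

Next, set two of these against the method that produced the geometries. With B3LYP-D3(BJ)/def2-SVP as the reference, ωB97X-D/6-311+G(d,p)//B3LYP-D3(BJ)/def2-SVP gives a barrier, counted from the reactant at its lowest located minimum, that is 1.3 kcal/mol higher, in electronic energy in the gas phase. The other comparison has the same form: with B3LYP-D3(BJ)/def2-SVP as the reference, ωB97X-D/def2-SVP//B3LYP-D3(BJ)/def2-SVP gives a barrier, counted from the reactant at its lowest located minimum, that is 1.2 kcal/mol higher, in electronic energy in the gas phase.

What happens once a continuum surrounds the molecule? You have two solvents here, each with two models, so take them one at a time. For the opening case, going from the gas phase to a conductor-like polarizable continuum model of acetonitrile at B3LYP-D3(BJ)/def2-SVP, in electronic energy, moves the barrier, counted from the reactant at its lowest located minimum, by 0.9 kcal/mol: the two values count as about the same. Stay with that solvent and change the model: going from the gas phase to the SMD (solvation model based on density) continuum model of acetonitrile at B3LYP-D3(BJ)/def2-SVP, in electronic energy, moves the barrier, counted from the reactant at its lowest located minimum, by 0.5 kcal/mol: the two values count as about the same. Turn then to the other solvent, where going from the gas phase to a conductor-like polarizable continuum model of toluene at B3LYP-D3(BJ)/def2-SVP, in electronic energy, moves the barrier, counted from the reactant at its lowest located minimum, by 0.4 kcal/mol: the two values count as about the same. Its second model completes the set: going from the gas phase to the SMD (solvation model based on density) continuum model of toluene at B3LYP-D3(BJ)/def2-SVP, in electronic energy, moves the barrier, counted from the reactant at its lowest located minimum, by 0.2 kcal/mol: the two values count as about the same.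

Where does the step lead? The path ends with a reaction energy of -23.0 kcal/mol at B3LYP-D3(BJ)/def2-SVP in the gas phase, in electronic energy, between the minima at the two ends of the path. The azine comes out at a reaction energy of -28.7 kcal/mol at ωB97M-V/def2-TZVP//B3LYP-D3(BJ)/def2-SVP in the gas phase, in electronic energy, between the minima at the two ends of the path.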